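`C1C[C:1](=[O+:2][O-:8])C1.Brc1ccc(C[SH:7])cc1`

C1-S7 and O8-H7 have to be made and S7-H7 has to be broken in `C1C[C:1](=[O+:2][O-:8])C1.Brc1ccc(C[SH:7])cc1>>Brc1ccc(C[S:7][C:1]2([O:2][OH:8])CCC2)cc1`. The step drawn here, read from left to right, is an addition of the S-H bond of a single thiol molecule across a carbonyl oxide, computed in the gas phase.

Start with the drawing: left of the arrow stand two separate molecules, and right of it stands a single one. The carbonyl oxide `[O-:8][O+:2]=[C:1]1CCC1` is built on a four-membered carbon ring. C1 is the ring carbon that carries O2 by a double bond. O2 bears the formal plus charge, and the outer oxygen O8 bears the formal minus charge. The thiol `[SH:7]Cc1ccc(Br)cc1` has S7 on a methylene carbon, and that carbon hangs on a benzene ring with a bromine in the para position. H7 is the one hydrogen on S7. In the product `[OH:8][O:2][C:1]1([S:7]Cc2ccc(Br)cc2)CCC1`, C1 holds S7 and O2 and keeps its two ring neighbours, O2 stays joined to O8, and H7 ends up on O8. C1-O2 drops to a single bond. The bromine and the benzene ring are untouched on both sides of the arrow. The thiol reacts at one place: S7 goes to C1 and H7 goes to O8, two atoms that O2 links.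

Some bookkeeping comes next. The level is B3LYP-D3(BJ)/def2-SVP in the gas phase, the energies are given in electronic energy and a barrier is counted from the complex of the two partners, unless something else is named. The bond orders are of Wiberg's kind, in the IAO basis and the charges are IAO charges.

Now to the path itself, from the reactant end to the product end. The atoms to watch are S7, H7, O8 and C1. In the calculation, once 1% of the stretch of the path in which the bonds change lies behind, the electronic energy at B3LYP-D3(BJ)/def2-SVP in the gas phase has come to 3.7 kcal/mol above the complex of the two partners; C1-S7 measures 3.12 Å (bond order 0.05), O8-H7 measures 1.82 Å (0.11), S7-H7 measures 1.39 Å (0.87).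

Where does the transition state lie? 31% of the stretch of the path in which the bonds change lies before the transition state.

How high is the climb to it? The calculation finds a 4.8 kcal/mol barrier at B3LYP-D3(BJ)/def2-SVP in the gas phase, in electronic energy, above the complex of the two partners. Beside it stands a 5.6 kcal/mol barrier at ωB97M-V/def2-TZVP//B3LYP-D3(BJ)/def2-SVP in the gas phase, in electronic energy, above the complex of the two partners.

Is that transition state early or late? Early or late is judged here by the bond orders: on average the three forming and breaking bonds have come 23% of their way at the transition state (early under 40%, late over 60%), which makes it early; the place on the way, in per cent of the stretch, is a second measure.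

How do the three bonds stand against each other at that point? At the transition state, O8-H7 and S7-H7 are about equally far along, and at the transition state, S7-H7 and C1-S7 are about equally far along.

Do S7-H7 and O8-H7, the two bonds of the moving hydrogen, change one after the other or in one movement? Along the path O8-H7 and S7-H7 change together. O8-H7 has made half of its change by 37% of the stretch of the path in which the bonds change, and S7-H7 has made half of its change by 38% of that stretch.

And C1-S7? C1-S7 has made half of its change by 45% of that stretch. The path runs in one stage.

Now read C1-S7, O8-H7 and S7-H7 again. Then, once 77% of the stretch of the path in which the bonds change lies behind, the electronic energy at B3LYP-D3(BJ)/def2-SVP in the gas phase has come to 15.6 kcal/mol below the complex of the two partners; C1-S7 measures 2.26 Å (bond order 0.73), O8-H7 measures 1.00 Å (0.74), S7-H7 measures 2.08 Å (0.14).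

The point at 77% of that stretch is not the path's end: its energy stands 15.8 kcal/mol above the minimum at the product end of the path. The calculation gives a -31.4 kcal/mol reaction energy at B3LYP-D3(BJ)/def2-SVP in the gas phase, in electronic energy, between the minima at the two ends of the path.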